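`CC(=O)OCc1cccc(-[c:6]2[n:3][s:9][c:1](=O)[o:7]2)c1`

An aryl group sits on C6 and a carbonyl oxygen sits on C1 in the labelled reaction `CC(=O)OCc1cccc(-[c:6]2[n:3][s:9][c:1](=O)[o:7]2)c1>>CC(=O)OCc1cccc([C:6]#[N+:3][S-:9])c1.O=[C:1]=[O:7]`. The step drawn here, read from left to right, is a loss of carbon dioxide from a 1,3,4-oxathiazol-2-one to a nitrile sulfide. The reactant `CC(=O)OCc1cccc(-[c:6]2[n:3][s:9][c:1](=O)[o:7]2)c1` holds two rings joined by a single bond. One is a benzene ring. The other is a five-membered heterocycle made of one nitrogen, one sulfur, one oxygen and two carbon atoms. Read round the heterocycle, the atoms run C6, N3, S9, C1, O7 and back to C6. C6 has N3 and O7 as ring neighbours and the aryl group as its third substituent. C1 stands between S9 and O7 and bears the exocyclic carbonyl oxygen. Neither C6 nor C1 carries a hydrogen, and N3 and S9 bear no substituent outside the heterocycle. The aryl group is itself substituted: meta to the heterocycle stands a methylene group, and this methylene group bears the oxygen of an acetate ester. None of the atoms of this side chain carries a label, and its connections are the same on both sides of the reaction. Two bonds break: C6-O7 and S9-C1. No bond forms as drawn. The two breaking bonds are separated in the heterocycle by C1-O7 on one side and by C6-N3 with the nitrogen-sulfur link on the other. The one reactant molecule thus opens into two product molecules. One is carbon dioxide, `O=[C:1]=[O:7]`, built from C1, O7 and the exocyclic oxygen of C1. C1-O7 rises to a double bond there, beside the carbonyl bond that C1 brings with it. The other is the nitrile sulfide `CC(=O)OCc1cccc([C:6]#[N+:3][S-:9])c1`, in which the aryl group stays on C6. C6-N3 is drawn as a triple bond in this product, and the nitrogen-sulfur link of the heterocycle stays intact. N3 carries a formal positive charge there and S9 a formal negative charge. A bond's progress is the share made of its change in Wiberg bond order from end to end of the path; the energies, electronic, in the gas phase, at B3LYP-D3(BJ)/def2-SVP, count from the minimum at the reactant end of the path. The step has a barrier of 34.0 kcal/mol and a reaction energy of +8.7 kcal/mol. At the saddle point C6-O7 measures 2.05 Å (bond order 0.27) and S9-C1 measures 2.20 Å (bond order 0.52). There the two breaking bonds have come 62% of their way on the mean; in its class, 44 steps computed alike, the median is 62% and eight of ten lie between 61% and 63%: this step lies at that median. Of these steps the half with a reaction energy of +8.6 kcal/mol or under has its saddle points at a median of 62%, the other half at 62%: within a point of each other: in this class the two halves do not part; this step is of the more uphill half. Taken class by class, 87 classes computed alike: the classes' saddle points lie at a median of 27% in the third with the most downhill median reaction energies (-107.9 kcal/mol to -31.5 kcal/mol), 39% in the middle third, 51% in the third at the uphill end (-9.5 kcal/mol to +39.7 kcal/mol); this step's class, at +8.6 kcal/mol, belongs to the last third; for related steps textbooks know this direction, the more downhill the earlier the saddle point, as the Hammond postulate. Over the steps of this step's class the bond in C6-O7's place is the further along at the saddle point in 100 of every 100, the one in S9-C1's place in 0; in 0 the two are level or no call can be made; in this step C6-O7 is the further along. Within one point of the median of this step's class: there lie eight of ten or more of its steps, and so much a next step of the class has to allow for. This step's barrier is better taken from ωB97M-V/def2-TZVP, which on the same geometries gives 41.7 kcal/mol. ωB97M-V/def2-TZVP also gives this step a reaction energy of +17.5 kcal/mol, though it may overshoot there. At ωB97M-V/def2-TZVP the median reaction energy for this step's class would be about +18 kcal/mol in place of +8.6 kcal/mol.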